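`O=[c:5]1[o:6][n:8][c:3](-[c:7]2ccccc2C(F)(F)F)[o:1]1`

On the left of the step, C3 carries a benzene ring through its carbon C7, and the ring carbon next to C7 bears a trifluoromethyl group: `O=[c:5]1[o:6][n:8][c:3](-[c:7]2ccccc2C(F)(F)F)[o:1]1>>O=[C:5]=[O:6].FC(F)(F)c1cccc[c:7]1[N:8]=[C:3]=[O:1]`. As drawn, from left to right, this step is a loss of carbon dioxide from a dioxazolone to an isocyanate (the Lossen type). The dioxazolone `O=[c:5]1[o:6][n:8][c:3](-[c:7]2ccccc2C(F)(F)F)[o:1]1` is a five-membered ring of the atoms O1, C5, O6, N8 and C3, drawn with no formal charge. C5 bears an unlabelled carbonyl oxygen outside the ring, and N8 has no group outside the ring. The product side holds two molecules, carbon dioxide `O=[C:5]=[O:6]` and the isocyanate `[O:1]=[C:3]=[N:8][c:7]1ccccc1C(F)(F)F`. Carbon dioxide takes C5, O6 and the unlabelled oxygen; the isocyanate takes O1, C3, N8 and the substituted benzene ring. One bond is new on the product side: C7-N8 forms, a bond from the benzene ring to nitrogen. Three bonds drawn on the left are gone. C7-C3 breaks, which detaches the benzene ring from C3. N8-O6 and C5-O1 break as well, and these two are both ring bonds, so the ring opens into two fragments. C3-O1, a single bond in the ring, rises to a double bond in the isocyanate. O6-C5, likewise single in the ring, rises to a double bond in carbon dioxide. Both reaction energies are taken between the separate, relaxed molecules of the two sides, the reactant side's energy being taken off the product side's; the geometries, the harmonic frequencies and the energies all come from one level, B3LYP-D3(BJ)/def2-SVP in the gas phase; the class is one in which one molecule becomes two. In electronic energy the reaction energy is -46.4 kcal/mol, with zero-point energy -49.0 kcal/mol: this step's correction comes to -2.6 kcal/mol. Splitting one molecule into two turns some vibrations into free motion; each vibration holds zero-point energy even at absolute zero, and the product side carries less of that energy. Taking every class together, over 8,144 computed steps in which one molecule becomes two, none larger than 24 non-hydrogen atoms, the median correction is -3.8 kcal/mol, four in five from -5.0 kcal/mol to -2.4 kcal/mol; where no class is known, take 3.8 kcal/mol off the electronic reaction energy and keep a margin of 1.4 kcal/mol. For the 256 steps counted in this class alone the correction has a median of -2.6 kcal/mol and spans -2.8 kcal/mol to -2.5 kcal/mol in four cases of five; this step lies inside that range. To estimate the reaction energy with zero-point energy of a further step of this class, take 2.6 kcal/mol off its electronic reaction energy and allow 0.2 kcal/mol, as far as that range reaches from the median; both margins are on the correction between the two kinds of energy, neither on the level's own error. The coarser rule, worked on this step, gives -50.2 kcal/mol where the calculation has -49.0 kcal/mol: 1.2 kcal/mol apart, inside the coarser rule's margin of 1.4 kcal/mol. With the class's median, -46.4 kcal/mol less 2.6 kcal/mol, the estimate for this step, -49.0 kcal/mol, meets the computed value to the tenth; the nearer estimate is the class's.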